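A: Faced with `CC(=O)OC[c:4]1[n:9][n:7][n:5](C)[n:2]1>>CC(=O)OC[C:4]#[N+:2][N-:5]C.[N:9]#[N:7]`, the forecaster reasoned that the stabilisation of the tetrazole ring would be largely given up at the transition state.

B: Read the drawing for me before we go on. What is this step?

A: The step drawn here, read from left to right, is a loss of dinitrogen from a 2,5-disubstituted tetrazole to a nitrile imine.

B: And atom by atom?

A: The ring runs C4, N9, N7, N5, N2 and back to C4. The methyl group stands on N5, and C4 carries a methylene group with the ester group on it. Two bonds break, C4-N9 and N5-N7. N7 and N9 leave as dinitrogen, `N#N`, and what remains is `C[N-:5][N+:2]#[C:4]COC(C)=O`, with C4, N2 and N5 in a chain.

B: So how did the forecaster size up the climb from that ring?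

A: The forecaster judged the nitrile imine to be a high-energy species. It reasoned that dinitrogen would pay back part of the cost.

B: Would the substituents help?

A: The forecaster thought the methylene group on C4 would do little to lower the barrier. It expected the methyl group to help the charge developing on N5 only slightly.

B: And the shape of the saddle point?

A: The forecaster assumed that N5-N7 would be the weaker bond. It expected C4-N9 to start out longer and to show the larger distance at the transition state. It expected both bonds to stretch by roughly the same amount. The forecaster reasoned that such a stretch would leave the transition state in the middle of the path, neither reactant-like nor product-like.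

B: Then to the calculation. How high is the climb?

A: Barriers are counted from the minimum at the reactant end of the path; unless something else is named they are given in electronic energy with zero-point energy, in the gas phase, at PBE0-D3(BJ)/def2-TZVP//B3LYP-D3(BJ)/def2-SVP. The path runs in one stage. The climb to the saddle point is a barrier in electronic energy with zero-point energy above the minimum at the reactant end of the path at PBE0-D3(BJ)/def2-TZVP//B3LYP-D3(BJ)/def2-SVP in the gas phase that comes to 46.4 kcal/mol. The blind forecast of 43.0 kcal/mol for the barrier in electronic energy with zero-point energy above the minimum at the reactant end of the path at PBE0-D3(BJ)/def2-TZVP//B3LYP-D3(BJ)/def2-SVP in the gas phase came out 3.4 kcal/mol too low.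

B: What lies beyond the saddle point?

A: The whole step comes with a reaction energy of 24.9 kcal/mol in electronic energy with zero-point energy between the minima at the two ends of the path at PBE0-D3(BJ)/def2-TZVP//B3LYP-D3(BJ)/def2-SVP in the gas phase.

B: Now the two breaking bonds, one at a time. What happens to the carbon-nitrogen bond?

A: The path opens with C4-N9 measuring 1.35 Å at the reactant end of the path and reaches C4-N9 measuring 1.81 Å at the transition state. The forecast of 2.15 Å for C4-N9 came out 0.34 Å too long.

B: And the bond between the two nitrogens?

A: Next comes N5-N7 measuring 1.32 Å at the reactant end of the path, and then N5-N7 measuring 2.17 Å at the transition state. The forecast of 2.05 Å for N5-N7 came out 0.12 Å too short, which counts as a hit. The guess that C4-N9 would show the larger distance at the transition state does not hold. The two bonds also stretch less evenly than the forecaster expected, with N5-N7 lengthening more on the way to the saddle point.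

B: What does the electronic structure look like at the saddle point?

A: By bond order is meant the Wiberg bond order in the IAO basis, by charge the IAO charge, at B3LYP-D3(BJ)/def2-SVP. The bond order of C4-N9 at the transition state, 0.52, is larger than that of N5-N7, 0.32. The bonds that stay in the fragments show a C4-N2 bond order of 1.86 at the transition state, an N7-N9 bond order of 2.52 and an N2-N5 bond order of 1.46.

B: What moves in the motion across the saddle?

A: The saddle point has a single imaginary frequency of 445i cm-1. C4-N9 makes up 85% of the stretching of the two breaking bonds in the imaginary mode, and N5-N7 makes up 15% of the stretching of the two breaking bonds in the imaginary mode.

B: And the charges along the way?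

A: The nitrogen that bears the methyl group shows 0.15 e on N5 at the reactant end of the path and -0.18 e on N5 at the transition state. The carbon of the ring shows 0.17 e on C4 at the reactant end of the path and 0.07 e on C4 at the transition state. The departing pair starts from -0.22 e on N9 at the reactant end of the path and arrives at -0.06 e on N9 at the transition state, and its other atom shows -0.10 e on N7 at the reactant end of the path and -0.05 e on N7 at the transition state.

B: How far have the two bonds come, then?

A: C4-N9 has made 62% of its change in bond order, and N5-N7 has made 76% of its change in bond order. The two breaking bonds have made 69% of their change in bond order on average. The blind forecast that the transition state would be central does not hold: the saddle point is late. For steps of this kind the more reliable ωB97M-V/def2-TZVP puts the reaction energy about 5 kcal/mol lower than PBE0-D3(BJ)/def2-TZVP does, which would make it about +20 kcal/mol with zero-point energy for this step.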